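Start with the bonds, then the metal: `[Rh+2:6]<-1<-2<-3<-4(<-[n:1]5c(CCCc6ccccc6)n(CCC)c(=O)cc5-c5ccnc[cH:4]5)(<-[c]5(C)[c-]1(C)[c]2([c]3([c]54C)C)C)[O:3]C(C(C)(C)C)=[O:5]>>[Rh+2:6]<-1<-2<-3<-4<-5(<-[O:3]=C([OH:5])C(C)(C)C)([c:4]6c(-c7cc(n(CCC)c(CCCc8ccccc8)[n:1]57)=O)ccnc6)<-[c-]5([c]1(C)[c]4([c]3(C)[c]52C)C)C`. In the drawing Rh6-C4 and H4-O5 form while C4-H4 breaks. In kind, the step is a metalation of an aromatic carbon by rhodium, with the proton passed to a bound carboxylate. In the starting complex Rh6 holds pentamethylcyclopentadienyl and pivalate. Each carbon of that ring carries a methyl group, and O5 of the pivalate hangs free. N1 of the pyrimidinone ring also sits on Rh6, the pyridine ring carrying C4 hangs from the carbon next to N1, a propyl group sits on the other ring nitrogen, and a phenylpropyl chain sits on the carbon between the nitrogens. Both energies and geometries were produced by OrbMol v2, a neural network potential. The complex is a cation with one charge, computed without a counterion. At the start C4 is within reach of Rh6, a contact that is not drawn.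

Working from a note on the starting form, the drawing and the kind of step, with no number in hand, the forecaster took the metal for a cationic, electron-poor centre, with N1 directing and O5 as a strong, well-placed internal base. It judged that closing the five-membered ring through Rh6 and C4 would bring little strain and give a good geometry for passing the hydrogen. It reasoned that the electron-poor pyridine ring made H4 fairly acidic and would stabilise the growing aryl-metal bond, which pointed to a barrier below that of a plain phenyl ring. Against this it set the pyrimidinone, whose chain pressed on the methylated ring and which had to twist toward coplanarity, along with a start already settled with C4 touching the metal, and it chose a moderate barrier. For the end of the step it weighed the loss of a strong metal-carboxylate ion pairing against a metal-aryl bond plus a neutral acid held through its carbonyl O3, and it judged the cation slightly uphill, with weak contacts to the acidic hydrogen on O5 giving some of that back. It placed the saddle point late in metal-carbon bonding, with H4 roughly shared.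

OrbMol v2 approximates ωB97M-V/def2-TZVPD, and a small network taught at this level on like steps corrected the electronic energies. The barrier starts from the form with a free carboxylate arm, not from the chelate. Energies are gas-phase electronic energy, measured from the first minimum. The calculation shows a saddle point 12.3 kcal/mol above the start. A single initial conformer underlies the barrier. On the barrier the forecaster gave 15.0 kcal/mol, which is 2.7 kcal/mol too high. The step ends 4.3 kcal/mol below its start, which leaves 16.6 kcal/mol for the reverse step. The guess for the end minus the start, 3.0 kcal/mol, proved 7.3 kcal/mol too high. The electronic energies hold no zero-point energy, and a hydrogen moves in this step.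

Now the geometry. Rh6-C4 runs from 2.56 Å through 2.21 Å in the transition state to 2.03 Å. The guess of 2.18 Å for Rh6-C4 at the saddle point lay 0.03 Å too short. For the moving hydrogen, the figures run as follows. In the reactant form C4-H4 is 1.09 Å, at the transition state 1.33 Å. For C4-H4 at the saddle the forecast came to 1.36 Å, 0.03 Å too long. At the transition state H4-O5 is 1.33 Å, in the product form 0.98 Å. The angle C4-H4-O5 is 164° in the transition state. In the product form, Rh6, N1 and C4 sit in a five-membered ring with the carbons that join the pyrimidinone to the pyridine, and the acid stays on the metal through O3. Rh6-O3 is 2.07 Å in the reactant form, 2.11 Å at the saddle and 2.19 Å in the product form. The angle O3-Rh6-C4 measures 101° at the saddle point. The angle N1-Rh6-C4 runs from 77° at the saddle to 79° in the product form. The earlier and later steps of the cycle were left out.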